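Here is the step, for you to read along: `[Pd+:2]<-1(<-[N:5]2C(C)(COC=2c2cccc[n:6]12)C)[CH2:3][CH2:4]c1c(C)cc(cc1)OCc1nn2c(nc(C)cc2=O)s1>>[PdH+:2]<-1<-2(<-[n:6]3ccccc3C3=[N:5]2C(C)(CO3)C)<-[CH:4](=[CH2:3]1)c1ccc(OCc2nn3c(cc(C)nc3s2)=O)cc1C` Start at the far end of the drawing, at the fused pair of rings: one holds sulfur and a pair of adjacent nitrogens, and the other carries a ring carbonyl and a methyl. A methylene joins that pair to an ether oxygen, and the oxygen sits on a benzene ring. Para to that oxygen the ring bears C4, and a methyl sits on the ring carbon next to that attachment. C4 carries H4 and is bonded to C3, and C3 is bonded to Pd2, where the walk ends. What happens here is a beta-hydride elimination at cationic palladium. At the start Pd2 carries a pyridine-oxazoline, with N5 and N6 as its donors, the two rings joined directly, and a pair of methyls on the ring carbon beside N5. The neural network potential OrbMol v2 gave both geometries and energies. At the start H4 and C4 are held by Pd2 in an agostic contact, which the drawing does not show. The system carries one positive charge overall, and no counterion was included. As drawn, Pd2-H4 forms, and C4-H4 breaks; C4 joins Pd2 as part of the bound alkene. At the start C3 stands across Pd2 from N6, at the end the former H4 from N5, and no rearranged form was examined.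

The forecaster was given the drawing, the type of step and a note on the start, with no number, and reasoned that the agostic start left little to do: H4 only had to slide from carbon to metal, with no ligand to lose and no rotation to finish. The cationic charge made the metal hungry for electrons, and the chelate seemed a fairly weak donor, which argued for a small barrier. The forecaster judged the growing hydride tolerable opposite the imine-like N5, and thought the methyl pair beside N5 crowded the site but troubled a small hydride very little. At C4 it saw real help, as the electron-rich ring with its para ether oxygen could carry positive character during the transfer, and the emerging styrene-type alkene gained conjugation, though the ortho methyl twisted the ring and limited that gain. It dismissed the remote heterocycle as almost irrelevant. It settled on a small barrier and a compact saddle point, with the hydride already almost at its final length on the metal and C4-H4 well stretched, the hydrogen largely transferred while the alkene stayed tightly held.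

Now for what the calculation found, beginning with the hydrogen that moves. At the start C4-H4 is 1.21 Å, at the saddle point 1.67 Å, and for C4-H4 at the saddle point the guess was 1.45 Å, 0.22 Å too short. Pd2-H4 passes from 1.55 Å in the transition structure to 1.51 Å at the end; the guess for Pd2-H4 in the transition state, 1.64 Å, turned out 0.09 Å too long. Next come the atoms around it. Pd2-C4 runs from 2.26 Å at the start to 2.22 Å at the transition state, and Pd2-C3 runs from 1.99 Å through 2.07 Å in the transition state to 2.19 Å. Pd2-N5 is 2.06 Å at the start, 2.14 Å in the transition structure and 2.20 Å at the end, and at the saddle point Pd2-N6 measures 2.15 Å; it is 2.19 Å at the start and 2.10 Å at the end. C3-C4 is 1.48 Å at the start, 1.41 Å at the transition state and 1.37 Å at the end.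

Then the energies, with a word first on how they were made. OrbMol v2 was fitted to ωB97M-V/def2-TZVPD, and a small network trained at that level on similar steps corrected the electronic energies. The electronic energies include no zero-point energy, and a hydrogen moves in this step. The scale is gas-phase electronic energy, from the starting form, if nothing else is said. The step takes a climb of 4.4 kcal/mol in electronic energy to the saddle point. The path was followed from one initial conformer. The forecast of 4.5 kcal/mol for the barrier in electronic energy lay 0.1 kcal/mol too high. The calculation also gives a barrier of 4.8 kcal/mol in free energy (298 K, one atmosphere, low modes after Grimme). Thermal terms were taken from the uncorrected potential. End minus start comes to -0.6 kcal/mol in electronic energy, and the two count as level; in free energy at 298 K, the end minus the start is 0.0 kcal/mol. The remaining steps of the cycle were left out.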